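How high is the barrier of this step, given that I keep seeing several numbers for the same saddle point?

Take it from the drawing: `C[c:3]1[cH:5][cH:2]c(=O)o[cH:9]1.Br[C:1]#[CH:4]>>C[C:3]1=[CH:5][C@H:2]2C(=O)O[C@@H:9]1[C:1](Br)=[CH:4]2`. In the six-membered ring of `C[c:3]1[cH:5][cH:2]c(=O)o[cH:9]1`, C2 stands next to the carbonyl carbon, C9 stands next to the ring oxygen, and the methyl group sits on C3, the neighbour of C9. In `[CH:4]#[C:1]Br`, the bromine sits on C1 and C4 carries a hydrogen. Two bonds form, C2-C4 and C9-C1, and the product is `C[C:3]1=[CH:5][C@@H:2]2[CH:4]=[C:1](Br)[C@H:9]1OC2=O`. As drawn, C5-C3 rises to a double bond, C3-C9 and C2-C5 drop to single bonds, and C1-C4 drops from a triple to a double bond.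

As drawn, from left to right, this step is a Diels-Alder reaction of a 2-pyrone with an alkyne.

The forecaster reasoned that the ring would be a reluctant diene with a delocalization to surrender in the transition state. The forecaster judged that alkynes were poorer dienophiles than comparable alkenes and that bromine was only a weak activator. It expected a barrier above that of an ordinary activated diene and alkene. The forecaster thought that the new sigma bonds should make the step strongly favourable, but it reasoned that the lost delocalization and the bridged skeleton would eat into that gain. The forecaster concluded that the step would run moderately downhill.

Energies are given in electronic energy at ωB97M-V/def2-TZVP//B3LYP-D3(BJ)/def2-SVP in the gas phase, unless something else is named, and a barrier is counted from the separated molecules. The calculation finds a barrier of 22.3 kcal/mol in electronic energy above the separated molecules at ωB97M-V/def2-TZVP//B3LYP-D3(BJ)/def2-SVP in the gas phase. The blind forecast of 30.0 kcal/mol for the barrier in electronic energy above the separated molecules at ωB97M-V/def2-TZVP//B3LYP-D3(BJ)/def2-SVP in the gas phase lies 7.7 kcal/mol over the calculated value.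

Now go from one kind of energy to the next. Zero-point energy comes first, with a barrier of 22.8 kcal/mol in electronic energy with zero-point energy above the separated molecules at ωB97M-V/def2-TZVP//B3LYP-D3(BJ)/def2-SVP in the gas phase. Going from electronic energy to electronic energy with zero-point energy at B3LYP-D3(BJ)/def2-SVP in the gas phase moves the barrier, counted from the separated molecules, by 0.5 kcal/mol, which counts as about the same. Enthalpy comes next, with a barrier of 22.4 kcal/mol in enthalpy above the separated molecules at ωB97M-V/def2-TZVP//B3LYP-D3(BJ)/def2-SVP in the gas phase. Going from electronic energy to enthalpy at B3LYP-D3(BJ)/def2-SVP in the gas phase moves the barrier, counted from the separated molecules, by 0.1 kcal/mol, which counts as about the same. The saddle point then carries a barrier of 33.3 kcal/mol in free energy (harmonic, 1 atm) above the separated molecules at ωB97M-V/def2-TZVP//B3LYP-D3(BJ)/def2-SVP in the gas phase. Going from electronic energy to free energy (harmonic, 1 atm) at B3LYP-D3(BJ)/def2-SVP in the gas phase raises the barrier, counted from the separated molecules, by 11.0 kcal/mol.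

The treatment of low modes after Grimme gives each vibration an entropy between that of a harmonic oscillator and that of a free rotor, closer to the rotor the softer the vibration, while zero-point energy and enthalpy stay harmonic. With that treatment the saddle point carries a barrier of 34.2 kcal/mol in free energy (low modes after Grimme, 1 atm) above the separated molecules at ωB97M-V/def2-TZVP//B3LYP-D3(BJ)/def2-SVP in the gas phase. A change of standard state gives a barrier of 32.3 kcal/mol in free energy (low modes after Grimme, 1 M) above the separated molecules at ωB97M-V/def2-TZVP//B3LYP-D3(BJ)/def2-SVP in the gas phase. Its harmonic counterpart is a barrier of 31.4 kcal/mol in free energy (harmonic, 1 M) above the separated molecules at ωB97M-V/def2-TZVP//B3LYP-D3(BJ)/def2-SVP in the gas phase.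

All of these count from the separated molecules. Counting from the complex of the two partners, the calculation has a barrier of 27.2 kcal/mol in electronic energy above the complex of the two partners at ωB97M-V/def2-TZVP//B3LYP-D3(BJ)/def2-SVP in the gas phase. The same count with the low-mode treatment shows a barrier of 28.3 kcal/mol in free energy (low modes after Grimme, 1 atm) above the complex of the two partners at ωB97M-V/def2-TZVP//B3LYP-D3(BJ)/def2-SVP in the gas phase. Now the gap between the two starting points. Counted from the complex of the two partners the barrier in electronic energy at B3LYP-D3(BJ)/def2-SVP in the gas phase is 6.2 kcal/mol higher than counted from the separated molecules. The depth of the complex is no sharp number here: in a double-zeta basis close partners borrow each other's basis functions, and that lowers both the complex and the transition state by a few kcal/mol against the separated molecules.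

Last comes where the step leads. The two sides show a reaction energy in electronic energy between the separate, relaxed molecules of the two sides at ωB97M-V/def2-TZVP//B3LYP-D3(BJ)/def2-SVP in the gas phase that comes to -46.8 kcal/mol. The blind forecast of -21.0 kcal/mol for the reaction energy in electronic energy between the separate, relaxed molecules of the two sides at ωB97M-V/def2-TZVP//B3LYP-D3(BJ)/def2-SVP in the gas phase lies 25.8 kcal/mol over the calculated value. The path has a reaction energy in electronic energy between the minima at the two ends of the path at ωB97M-V/def2-TZVP//B3LYP-D3(BJ)/def2-SVP in the gas phase that comes to -41.9 kcal/mol. The geometry method has a reaction energy in electronic energy between the minima at the two ends of the path at B3LYP-D3(BJ)/def2-SVP in the gas phase that comes to -38.4 kcal/mol.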